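`CCC/[C:7]([CH2:8]CC)=[O+:5]/[O-:2]`

Two propyl groups sit on C7 of the carbonyl oxide in `CCC/[C:7]([CH2:8]CC)=[O+:5]/[O-:2]>>CCC/[C:7](=[CH:8]\CC)[O:5][OH:2]`. C7 is doubly bonded to O5, which bears a formal positive charge and is joined to O2, which bears a formal negative charge. The step drawn here, read from left to right, is a 1,4-shift of a hydrogen from the syn alkyl group of a carbonyl oxide to its end oxygen. C8, the carbon of one propyl group bonded directly to C7, bears H8, a second hydrogen and an ethyl group. H8 passes from C8 to O2: the H8-C8 bond breaks and the H8-O2 bond forms. C8-C7 rises to a double bond, and C7-O5 drops to a single bond. The product `CC/[CH:8]=[C:7](\CCC)[O:5][OH:2]` is an alkenyl hydroperoxide: O5 links C7 to O2, O2 bears the former H8, neither oxygen carries a formal charge, and C8 bears one hydrogen and the ethyl group. Each barrier stands above the reactant at its lowest located minimum; no structure was relaxed in a solvent model: each such model acts on the gas-phase geometries as they are; every barrier here is an electronic energy at B3LYP-D3(BJ)/def2-SVP. The barrier of this step is 15.8 kcal/mol in the gas phase, 17.2 kcal/mol in a conductor-like polarizable continuum model of toluene; that makes a shift of +1.4 kcal/mol. Among the steps counted for the class, 62 in all, this change of medium moves the barrier by +1.0 kcal/mol in the median; +0.5 kcal/mol to +1.6 kcal/mol covers eight of ten steps; this step, itself counted, lies within that span. Turning to a further step of this class, its barrier in the gas phase plus 1.0 kcal/mol stands for the one in the conductor-like model of toluene; the margin that goes with the estimate is 0.6 kcal/mol (so far does the span reach from its median); the margin takes up the spread of the shift: how near a continuum model comes to a real solvent is another matter; at 0.6 kcal/mol the margin is over half of the median's 1.0 kcal/mol: the rule says which way the barrier shifts rather than how far. With this step's own numbers the rule reads 15.8 kcal/mol plus 1.0 kcal/mol, or 16.8 kcal/mol, while the conductor-like model of toluene gives 17.2 kcal/mol, and that leaves 0.4 kcal/mol, inside the margin; the barrier in the gas phase, left as it is, lies 1.4 kcal/mol from the value computed in the conductor-like model of toluene.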